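The bonds to be made in `[H]/[C-:6]=[N+:8](\N)C=O.[CH4:1]>>N[N:8](C=O)[CH2:6][CH3:1]` are C6-H1 and C6-C1, and the bond to be broken is C1-H1. By its class are meant the steps of two public data sets, computed anew, that share its pattern of bonds formed, broken and changed in order between the same elements. One reactant, `[H]/[C-:6]=[N+:8](\N)C=O`, is an uncharged molecule drawn with two formal charges on neighbouring atoms: C6 carries the negative charge and N8 the positive one, and a double bond joins them. Besides N8, C6 bears one hydrogen and nothing else. N8 bears two further groups, an amino group and a formyl group, each through a single bond, so N8 has four bonds when the double bond to C6 is counted, and it carries no hydrogen. The other reactant, `[CH4:1]`, is methane: C1 is its carbon and H1 is one of its four hydrogens. The three remaining hydrogens stay on C1 throughout, and the amino and formyl groups stay on N8. Two bonds form and one breaks, and all three lie among the same three atoms, C6, C1 and H1, with both new bonds ending at C6. At the saddle point these three of the four named atoms form a ring, and C6-N8 lies outside it. C6-N8 drops to a single bond. In the product, `[CH3:1][CH2:6][N:8](N)C=O`, both formal charges are gone, C6 bears two hydrogens, the former H1 among them, and C1 is now a methyl group on C6, so N8 carries an ethyl group beside its amino and formyl groups. Counted from the separated molecules: electronic energies, gas phase, geometries from B3LYP-D3(BJ)/def2-SVP throughout. This step's barrier reads 19.6 kcal/mol at B3LYP/def2-SVP and 16.4 kcal/mol at B3LYP-D3(BJ)/def2-SVP, a move by -3.2 kcal/mol. Among the 48 steps of its class computed alike the median move is -4.5 kcal/mol; between -6.2 kcal/mol and -3.6 kcal/mol lie eight of ten: this step lies over the upper end of that span. A next step of this class computed alike: its barrier at B3LYP/def2-SVP plus the class's median, give or take 1.7 kcal/mol, is what to expect at B3LYP-D3(BJ)/def2-SVP: it held in eight of ten or more of these steps. This step's own sum, 15.1 kcal/mol, misses its barrier at B3LYP-D3(BJ)/def2-SVP by 1.3 kcal/mol: within the allowance; that allowance is the span's longer side: a step can lie beyond the nearer end of the span and within the allowance; with nothing added the two barriers lie 3.2 kcal/mol apart; this step is itself among the 48 steps counted.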